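`COC(=O)C[C@:2]12O[C@H:5]([CH:6]=[CH:7]1)[C:3](C(F)(F)F)=[C:8]2C(F)(F)F`

Two trifluoromethyl groups sit on the reacting carbons C3 and C8 of the reactant, one on each, while C5 bears a hydrogen and C2 a methylene group that leads on to a methyl ester. The step as drawn is `COC(=O)C[C@:2]12O[C@H:5]([CH:6]=[CH:7]1)[C:3](C(F)(F)F)=[C:8]2C(F)(F)F>>COC(=O)C[c:2]1o[cH:5][cH:6][cH:7]1.FC(F)(F)[C:3]#[C:8]C(F)(F)F`. As drawn, from left to right, this step is a retro-Diels-Alder loss of an alkyne from a 7-oxanorbornadiene to a furan. On the left stands one bicyclic molecule: its bridgeheads C2 and C5 are linked by three bridges, namely an oxygen atom, the alkene unit C6-C7 and the alkene unit C3-C8. Both bridgeheads are stereocentres on the left, and neither is one on the right. On the right stand two molecules. One is the furan, a five-membered ring with one oxygen atom, which carries the ester side chain on a ring carbon next to that oxygen. The other is an alkyne with a trifluoromethyl group at each end. Two bonds break, C2-C8 and C5-C3, and these are the bonds that join the carbons of the alkyne to the carbons of the furan. No new bond joins two atoms that were apart in the reactant. C3-C8, a double bond on the left, is a triple bond on the right. In the furan ring, drawn with alternating bonds, C2-C7 rises to a double bond, C6-C5 rises to a double bond and C7-C6 drops to a single bond. Energies, geometries and harmonic frequencies alike come from B3LYP-D3(BJ)/def2-SVP, gas phase; throughout this class one molecule becomes two; a reaction energy here is the product side's energy less the reactant side's, taken between the separate, relaxed molecules of the two sides; free energies are for ideal gases at 298.15 K, each species at 1 atm. This step has an electronic reaction energy of 25.8 kcal/mol; in free energy it stands at 7.9 kcal/mol: a correction of -17.9 kcal/mol. The entropy term alone comes to -15.9 kcal/mol: two molecules move and turn freely where one did, and what was vibration is now free motion; the rest of the correction, -2.0 kcal/mol, is zero-point energy and thermal enthalpy. Class aside, over 8,144 computed steps in which one molecule becomes two, none larger than 24 non-hydrogen atoms, the median of the corrections is -15.1 kcal/mol and four in five fall between -17.1 kcal/mol and -13.3 kcal/mol; so a step of no known class is estimated by its electronic reaction energy less 15.1 kcal/mol, with 2.0 kcal/mol as the margin. That margin comes from the steps counted, most of which lose a small molecule, and does not hold for every class: many steps that split a molecule take off about 18 kcal/mol. Set apart as this class, 242 counted steps show a median correction of -15.6 kcal/mol, with -17.3 kcal/mol to -14.8 kcal/mol for four in five; the step told here stands under that range. With the class known, take 15.6 kcal/mol off a further step's electronic reaction energy to get the one in free energy, with a margin of 1.7 kcal/mol, as far as that range reaches from the median; a margin here is on the correction alone, not on the reaction energy's own accuracy. Here the rule by the count of molecules yields 10.7 kcal/mol and the calculation 7.9 kcal/mol: a gap of 2.8 kcal/mol, outside that rule's margin of 2.0 kcal/mol. The class's rule yields 25.8 kcal/mol less 15.6 kcal/mol, that is 10.2 kcal/mol, and leaves 2.3 kcal/mol to the computed 7.9 kcal/mol: outside the class's margin of 1.7 kcal/mol; the nearer estimate is the class's.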